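The cyclopentyl member: `C1CCC([C@@H:3]([CH:1]=[CH2:5])[S:8][C:6]#[N:7])C1>>C1CCC(/[CH:3]=[CH:1]/[CH2:5][N:7]=[C:6]=[S:8])C1`

The 3-methoxyphenyl member: `COc1cccc([C@H:3]([CH:1]=[CH2:5])[S:8][C:6]#[N:7])c1>>COc1cccc(/[CH:3]=[CH:1]/[CH2:5][N:7]=[C:6]=[S:8])c1`

One class holds both reactions shown: taken from left to right as drawn, either one is a [3,3]-sigmatropic rearrangement of an allylic cyanate or thiocyanate to an isocyanate or isothiocyanate.

One thing separates the two drawings: the group on C3, a saturated ring of five carbons in the cyclopentyl member and a benzene ring bearing a methoxy group in the 3-methoxyphenyl member. On the left-hand side of each reaction stands an allylic thiocyanate: C3 carries that group, a hydrogen, a vinyl unit made of C1 and C5, and the sulfur S8, and S8 is joined to the cyano carbon C6, with N7 at the far end of its triple bond. On the right-hand side stands an allylic isothiocyanate: C5 is now a methylene end that carries N7, and N7, C6 and S8 form the isothiocyanate group. In both members the right-hand side has the new bond N7-C5, and S8-C3 is gone. C3-C1 rises to a double bond, and so does C6-S8. C1-C5 drops to a single bond, and N7-C6 drops from a triple to a double bond. The changed group sits directly on C3, an atom whose bonds change, on both sides: on the left on the carbon holding S8, on the right on one end of the double bond C3-C1. The methoxy oxygen of the 3-methoxyphenyl member stands on the ring carbon two bonds away from the one bonded to C3.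

The structures of reactants and products were optimised once, at B3LYP-D3(BJ)/def2-SVP, and both levels use them; neither the kind of energy nor the medium changes: each number is an electronic reaction energy in the gas phase; both reaction energies are defined alike: the difference between the reactant and the product, each at its lowest located minimum, with the left-hand side subtracted; reaction energies are ranked with their signs, the more negative being the lower, and not ranked at 1.0 kcal/mol or less apart.

The reaction energies at M06-2X/def2-TZVP are -6.6 kcal/mol (the cyclopentyl member) and -9.9 kcal/mol (the 3-methoxyphenyl member): the 3-methoxyphenyl member is lower in reaction energy by 3.3 kcal/mol.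

At ωB97M-V/def2-TZVP, -4.4 kcal/mol is computed as the reaction energy of the cyclopentyl member, -7.1 kcal/mol as that of the 3-methoxyphenyl member; the two differ by 2.7 kcal/mol, with the 3-methoxyphenyl member the lower.

Run the 3-methoxyphenyl member's reaction forwards and the cyclopentyl member's backwards, on paper: the energy of that exchange is the 3-methoxyphenyl member's reaction energy less the cyclopentyl member's.

The step from M06-2X/def2-TZVP to ωB97M-V/def2-TZVP changes the reaction energy of the cyclopentyl member by +2.2 kcal/mol and that of the 3-methoxyphenyl member by +2.8 kcal/mol; with its sign, the difference is -3.3 kcal/mol before and -2.7 kcal/mol after the change, 0.6 kcal/mol apart.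

For this class the count runs over 206 pairs, which draw on 148 reactions: the median sizes are 1.7 kcal/mol for the shift of a reaction energy and 0.4 kcal/mol for the change of a difference; in eight pairs out of ten the change stays at 0.7 kcal/mol or less; a lower member is named at M06-2X/def2-TZVP in 148 pairs; at ωB97M-V/def2-TZVP that member stays lower in 142, gives way in none, and the call is too close in 6; this pair was itself counted.

For a pair of the class that was not counted, take the difference at ωB97M-V/def2-TZVP to be its value at M06-2X/def2-TZVP: within 0.7 kcal/mol of that value eight times out of ten; of the 148 ranked pairs the ranking survives in 142; single reaction energies are shifted at least twice as much, 1.7 kcal/mol against 0.4 kcal/mol in the median; the counts compare one setting with the other and give no verdict on either level.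

In this pair the difference changes by 0.6 kcal/mol, within the rule's 0.7 kcal/mol; the ranking is the same both times: the 3-methoxyphenyl member lies lower at M06-2X/def2-TZVP and at ωB97M-V/def2-TZVP.

How often such an estimate holds was counted on some computed cases of the class; for further cases it may hold less often.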